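`O=[C:4]=[CH:2]F.C[CH:6]=[O:5]>>C[C@@H:6]1[C@@H:2](F)[C:4](=O)[O:5]1`

`O=[C:4]=[CH:2]F.COC(=O)[CH:6]=[O:5]>>COC(=O)[C@@H:6]1[C@@H:2](F)[C:4](=O)[O:5]1`

One class holds both reactions shown: taken from left to right as drawn, either one is a [2+2] cycloaddition of a ketene with a carbonyl compound to a beta-lactone.

Swap one group and you have the other reaction: the methyl group on C6 of the methyl member is a methoxycarbonyl group in the methoxycarbonyl member. Both left-hand sides hold two separate molecules. One is common to both, the ketene `O=[C:4]=[CH:2]F`, with fluorine and hydrogen on C2 and a double bond from C2 to C4. The other is an aldehyde with a double bond from C6 to O5: `C[CH:6]=[O:5]` in the methyl member, `COC(=O)[CH:6]=[O:5]` in the methoxycarbonyl member. Each right-hand side is one molecule, with a four-membered ring of three carbons and one oxygen: `C[C@H:6]1[O:5][C:4](=O)[C@@H:2]1F` and `COC(=O)[C@H:6]1[O:5][C:4](=O)[C@@H:2]1F`. In both reactions, C2-C6 and C4-O5 are new bonds on the right-hand side. C2-C4 drops to a single bond, and C6-O5 drops to a single bond. On the left-hand side the changed group sits on C6, the aldehyde carbon, directly on an atom whose bonds change. On the right-hand side it sits on that same C6, now a ring carbon bonded to both C2 and O5. The methoxycarbonyl group is attached to C6 through its carbonyl carbon, and its oxygens and its end carbon stand further off.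

A reaction energy is, for both members, the difference between the separate, relaxed molecules of the two sides, left-hand side subtracted from right-hand side; gas phase and electronic energy are common to the four reaction energies; at neither level is a structure relaxed again: reactants and products stand as optimised at B3LYP-D3(BJ)/def2-SVP; which member has the lower, that is the more negative, reaction energy is said only for differences above 1.0 kcal/mol.

Taken at B3LYP-D3(BJ)/def2-SVP, the reaction energy is -44.1 kcal/mol in the methyl member's case and -46.6 kcal/mol in the methoxycarbonyl member's: a difference of 2.5 kcal/mol, and the methoxycarbonyl member lies lower.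

At ωB97M-V/def2-TZVP the reaction energy of the methyl member is -45.0 kcal/mol and that of the methoxycarbonyl member -47.5 kcal/mol: a difference of 2.5 kcal/mol, and the methoxycarbonyl member lies lower.

The methoxycarbonyl member's reaction energy less the methyl member's equals the energy of an exchange on paper, in which the methoxycarbonyl member's reaction runs forwards and the methyl member's backwards.

The shifts from B3LYP-D3(BJ)/def2-SVP to ωB97M-V/def2-TZVP are -0.9 kcal/mol (the methyl member) and -0.9 kcal/mol (the methoxycarbonyl member); the difference is -2.5 kcal/mol both times: unchanged to the tenth.

In this class, where 461 pairs of 357 reactions are counted, this change of level shifts a reaction energy by 0.8 kcal/mol and the difference within a pair by 0.4 kcal/mol, median sizes; in eight pairs out of ten the difference changes by at most 0.9 kcal/mol; for the 393 pairs that can be ranked at B3LYP-D3(BJ)/def2-SVP, the ranking at ωB97M-V/def2-TZVP is the same in 382, reversed in none and too close to call in 11; this pair is part of that count.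

If a further pair from the class is to be judged, take the difference at ωB97M-V/def2-TZVP to be its value at B3LYP-D3(BJ)/def2-SVP: within 0.9 kcal/mol of that value eight times out of ten; in 382 of the 393 ranked pairs the lower member stays the same; the 0.4 kcal/mol of a difference compares with 0.8 kcal/mol for a reaction energy on its own: at least double; whether either level is right in itself, these counts do not say.

In this pair the difference is the same to the tenth at both settings, within the rule's 0.9 kcal/mol; the ranking is the same both times: the methoxycarbonyl member lies lower at B3LYP-D3(BJ)/def2-SVP and at ωB97M-V/def2-TZVP.

How often such an estimate holds was counted on some computed cases of the class; for further cases it may hold less often.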